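How high is the barrier for this step? We turn to the drawing. `C[C:5](c1ccc(C2=CN3CCC2CC3)o1)=[O:2].[RuH:1]<-1<-2<-3<-4<-56(<-[cH]7[cH]1[cH]5[cH]4[cH]2[cH]73)<-[NH:4](CC[O]6)C>>C[C@@H:5](c1ccc(C2=CN3CCC2CC3)o1)[OH:2].[Ru:1]<-1<-2<-3<-4<-56([N:4](CC[O]6)C)<-[cH]6[cH]5[cH]4[cH]1[cH]3[cH]26`. The change drawn is a transfer of two hydrogens, one from ruthenium and one from nitrogen, to a carbonyl group. One partner is a ketone, C5-O2, with a methyl group and a furan ring on C5, and the furan ring carries a bicyclic amine. The other partner is a ruthenium complex, in which Ru1 holds H1 and N4, and N4 carries H4. The ligands of Ru1 at the start include benzene and an amino alkoxide. As drawn, C5-H1 and O2-H4 form, and Ru1-H1 and N4-H4 break. OrbMol v2 (a neural network potential) supplied the geometries and energies. In the arrangement computed, the aromatic ring on C5 faces the ring ligand of Ru1.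

The forecaster saw the drawing, the kind of step, the method and a note on the starting form, and no number. The forecaster expected one concerted step, with the hydride moving to C5 ahead of the proton going to O2, from a hydrogen-bonded pair that had little to gain on the way up. It reasoned that the benzene ring made the metal electron-rich and H1 eager to leave, while the alkoxide oxygen, donating into the metal, kept the transfer from costing much. It judged the ketone a poorer acceptor than a simple aryl ketone, as the furan ring donated into C5 and that conjugation was lost on reduction. It expected a mild attraction between the rings to offset part of the steric cost, and it gave the remote bicyclic amine little weight. It reasoned that the step ran mildly uphill, as an unsaturated metal formed, although the alcohol could stay hydrogen-bonded to the nitrogen or the alkoxide oxygen. Because the step was uphill, it judged the saddle point somewhat late for the hydride, with the bond to C5 still well stretched and the bond to Ru1 only modestly lengthened.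

We take the energies first. OrbMol v2 aims to copy ωB97M-V/def2-TZVPD; a small network taught at that level on similar steps corrected the electronic energies. The electronic energies include no zero-point energy, and a hydrogen moves in this step. Gas-phase electronic energy is meant, counted from the starting minimum. We find a climb of 15.0 kcal/mol to the saddle point. The barrier counts from a single arrangement and conformer of the partners, and a lower one may exist. The forecast of 9.0 kcal/mol for the barrier proved 6.0 kcal/mol too low. The end lies 3.2 kcal/mol above the start. For end minus start the forecast was 5.0 kcal/mol, 1.8 kcal/mol too high. At the start and at the end the two drawn molecules lie together as one complex.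

How far has each hydrogen travelled at the top of the climb? The hydride still bridges metal and carbon at the transition state, nearer to carbon, while the proton is on the move. We write up the hydride first, with each verdict beside its bond. At the saddle point C5-H1 stands at 1.21 Å, and the guess for C5-H1 at the transition state, 1.50 Å, ended up 0.29 Å too long. Ru1-H1 is 1.99 Å at the transition state, and on Ru1-H1 at the transition state the forecaster said 1.74 Å, which is 0.25 Å too short. Then we draw in the proton. At the saddle point O2-H4 stands at 1.40 Å, and N4-H4 measures 1.13 Å at the transition state. We finish with the heavy atoms and the angles at the two hydrogens. O2-C5 measures 1.33 Å at the transition state, and Ru1-N4 stands at 2.11 Å at the transition state. At the transition state the angle Ru1-H1-C5 comes to 149°, and at the saddle point the angle N4-H4-O2 comes to 170°. No bond lengths are given for the start and the end, as too few were checked. A stop on the way, at an ion pair in which only the hydride has moved, is not ruled out by this method, and it would mean a second saddle point.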